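`[H]/N=[C:2](/N)[N:1](N)/[CH:7]=[N:5]/[H]`

Four atoms, N1, C2, N5 and C7, form the ring in which the bonds change at the saddle point of this step: `[H]/N=[C:2](/N)[N:1](N)/[CH:7]=[N:5]/[H]>>[H]/N=[C:2](/N)[NH:5]/[CH:7]=[N:1]/N`. What changes in this step is this: a carbon-nitrogen bond forms, a carbon-nitrogen bond breaks, a carbon-nitrogen single bond becomes a double bond and a carbon-nitrogen double bond becomes a single bond; the class of this step holds steps that start from one molecule, taken from a public data set and computed anew, that share one pattern of such changes with it. Of a structure only the changing bonds, and which of them have an atom in common, decide on membership; 9 non-hydrogen atoms is the largest member's size. The reactant is an open-chain molecule of two carbon and five nitrogen atoms, and no atom in it or in the product carries a formal charge. N1 is its branch point: this nitrogen bears no hydrogen and has three single bonds, to C2, to C7 and to an amino group. C2 carries an amino group of its own and a double bond to an imino group, whose nitrogen bears one hydrogen. C7 bears one hydrogen and a double bond to N5, and N5 bears one hydrogen as well. C2 and N5 are linked in the reactant only through N1 and C7. In the step, C2-N5 forms and N1-C2 breaks. N1-C7 rises to a double bond, and C7-N5 drops to a single bond. The new C2-N5 bond marks the product, in which N5 bears one hydrogen and single bonds to C2 and C7, while N1 bears the amino group and a double bond to C7. In this class one molecule passes through the saddle point; its barriers here are measured from the minimum at the reactant end of the path, at B3LYP-D3(BJ)/def2-SVP, gas phase, on that level's own geometries and harmonic frequencies. A barrier with zero-point energy is the electronic barrier plus the change in the energy that vibrations retain at absolute zero. With zero-point energy the barrier of this step reads 53.4 kcal/mol, in electronic energy 56.0 kcal/mol: they differ by the correction, -2.6 kcal/mol. Among 76 steps of this class the correction runs from -3.1 kcal/mol to -1.5 kcal/mol in four cases of five, with -2.2 kcal/mol as its median; the step told here lies inside that range. With 2.2 kcal/mol taken off, the electronic barrier met the barrier with zero-point energy within 0.9 kcal/mol in at least four of five counted steps; the same serves for a further step of the class. On this step the rule predicts 53.8 kcal/mol, the calculation finds 53.4 kcal/mol, 0.4 kcal/mol away, inside the margin.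

How often such an estimate holds was counted on some computed cases of the class; for further cases it may hold less often.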